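Three of the four reacting atoms in this step, `N/[N:2]=[CH:5]\N.C=[CH:7][NH:3]N>>C=[CH:7][N:2](N)[CH:5](N)[NH:3]N`, carry an amino group: N2, C5 and N3, while the fourth, C7, carries a methylene end through a double bond. What is called its class here: steps of two public data sets, computed anew, whose bonds form, break and change in order between the same elements and in the same pattern as this one's. One reactant, `N/[N:2]=[CH:5]\N`, has a carbon-nitrogen double bond between C5 and N2. C5 bears one hydrogen and an amino group, and N2 bears an amino group and no hydrogen. The other reactant, `C=[CH:7][NH:3]N`, is a hydrazine with a vinyl group on one nitrogen. That nitrogen is N3, which also bears one hydrogen and the terminal amino group. C7 is the inner carbon of the vinyl group and bears one hydrogen. Neither molecule holds a ring, and neither bears a formal charge as drawn. Two bonds form in this step. N3-C5 forms, joining the vinyl-bearing nitrogen to the carbon of the carbon-nitrogen double bond. C7-N2 forms, joining the inner vinyl carbon to the nitrogen of that double bond. N3-C7 breaks, and C5-N2 drops to a single bond. No hydrogen changes its atom: each stands on the same atom in the reactants and in the product. At the saddle point the reacting atoms form a ring of four atoms: N3, C5, N2 and C7. The product, `C=[CH:7][N:2](N)[CH:5](N)[NH:3]N`, is an open chain in which N2 bears the vinyl group, its amino group and C5. C5 is now a saturated carbon that bears N2, N3, its amino group and its hydrogen, and N3 bears C5, its amino group and its hydrogen. Electronic energies in the gas phase, barriers from the separated molecules; both levels on geometries from B3LYP-D3(BJ)/def2-SVP. From M06-2X/def2-TZVP to ωB97M-V/def2-TZVP this step's barrier goes from 53.9 kcal/mol to 52.1 kcal/mol: by -1.8 kcal/mol. Its class, 106 steps computed alike, has a median of -0.8 kcal/mol for that change, with eight of ten from -1.7 kcal/mol to 0.0 kcal/mol: this step lies under the lower end of that span. For a next step of this class computed alike: add the class's median to the barrier at M06-2X/def2-TZVP and allow for 0.9 kcal/mol: in eight of ten or more of these steps the sum lay that near the barrier at ωB97M-V/def2-TZVP. For this step the sum did not come within the allowance: 53.1 kcal/mol, 1.0 kcal/mol from its barrier at ωB97M-V/def2-TZVP; without the median added the miss is 1.8 kcal/mol; this step is itself among the 106 steps counted.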